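What can be read off `N[C:1](=O)[C:5](O)=[C:8](O)[OH:9]` as it is drawn? C1 is the carbon of an amide group: it carries an amino group and a doubly bonded oxygen, and it is joined to C5. C5 bears a hydroxyl group and is doubly bonded to C8. C8 carries two hydroxyl groups, and O9 is the oxygen of one of them.

What has to happen to reach `OC#CO` and `NC(=O)O`? The whole change is `N[C:1](=O)[C:5](O)=[C:8](O)[OH:9]>>O[C:8]#[C:5]O.N[C:1](=O)[OH:9]`. The hydroxyl oxygen leaves C8 and ends up on the amide carbon, so C1-O9 forms and C8-O9 breaks. The amide carbon also leaves the chain: C5-C1 breaks. What remains is a fragment of two carbons, each with one hydroxyl group, and C8-C5 is drawn as a triple bond in it. The other fragment holds C1 with its amino group, its doubly bonded oxygen and the hydroxyl group that has moved over.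

Which atoms take part at the saddle point? They are C1, C5, C8 and O9, and there the reacting atoms form a ring of four atoms.

How high does such a saddle point lie, and from where is the height counted? A convention comes before any number: barriers are counted from the minimum at the reactant end of the path; unless something else is named they are given in electronic energy, in the gas phase, at B3LYP-D3(BJ)/def2-SVP. The saddle point and the minima on both sides of it were optimised at that level, and every other level is a single point on those same geometries.

What does the geometry's own level give for the climb? The calculation gives a barrier of 95.7 kcal/mol in electronic energy above the minimum at the reactant end of the path at B3LYP-D3(BJ)/def2-SVP in the gas phase. And what is the energy between the two ends of the path? The calculation gives a reaction energy of 40.5 kcal/mol in electronic energy between the minima at the two ends of the path at B3LYP-D3(BJ)/def2-SVP in the gas phase.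

How much does the number depend on the level that was chosen? Take the same functional without its dispersion term. The calculation then gives a barrier of 95.6 kcal/mol in electronic energy above the minimum at the reactant end of the path at B3LYP/def2-SVP//B3LYP-D3(BJ)/def2-SVP in the gas phase. As for the shift, going from B3LYP-D3(BJ)/def2-SVP to B3LYP/def2-SVP//B3LYP-D3(BJ)/def2-SVP, in electronic energy in the gas phase, moves the barrier, counted from the minimum at the reactant end of the path, by 0.1 kcal/mol, which counts as about the same. For the two ends of the path the result is a reaction energy of 38.0 kcal/mol in electronic energy between the minima at the two ends of the path at B3LYP/def2-SVP//B3LYP-D3(BJ)/def2-SVP in the gas phase.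

What of another functional with another basis set? Here the calculation gives a barrier of 94.1 kcal/mol in electronic energy above the minimum at the reactant end of the path at ωB97M-V/def2-TZVP//B3LYP-D3(BJ)/def2-SVP in the gas phase, and for the two ends of the path it gives a reaction energy of 39.8 kcal/mol in electronic energy between the minima at the two ends of the path at ωB97M-V/def2-TZVP//B3LYP-D3(BJ)/def2-SVP in the gas phase. As for the shift against the geometry's own level, going from B3LYP-D3(BJ)/def2-SVP to ωB97M-V/def2-TZVP//B3LYP-D3(BJ)/def2-SVP, in electronic energy in the gas phase, lowers the barrier, counted from the minimum at the reactant end of the path, by 1.6 kcal/mol.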